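`C=C[N:3]=[N+:8]=[N-:1].CC(=O)OC[C:6]#[C:2]C>>C=C[n:3]1[n:8][n:1][c:2](C)[c:6]1COC(C)=O`

`C=C[N:3]=[N+:8]=[N-:1].C[C:2]#[C:6]c1ccccn1>>C=C[n:3]1[n:8][n:1][c:2](C)[c:6]1-c1ccccn1`

The pair shown is made of two reactions of a single class: from left to right as drawn, a 1,3-dipolar cycloaddition of an azide to an alkyne each time.

Same in the acetoxymethyl member and the 2-pyridyl member: the left-hand side holds the vinyl azide, with the vinyl group on N3 and the chain running N3, N8, N1, and an alkyne with a methyl group on C2. The triple bond of that alkyne joins C2 and C6. In each member the right-hand side is one molecule, a triazole with a five-membered ring. Its ring atoms run N3, N8, N1, C2, C6. Two bonds stand there that the left-hand side lacks: N3-C6 and N1-C2. Gone are the triple bond between C2 and C6 and the open azide chain; C2 and C6 are now ring neighbours, as are N8 and N1.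

The one group that changes is the group on C6. In the acetoxymethyl member it is acetoxymethyl, attached through its methylene carbon, with the ester oxygen and the carbonyl further off. In the 2-pyridyl member it is a pyridine ring, attached through the ring carbon next to the pyridine nitrogen. On the left-hand side this group sits directly on the alkyne carbon C6, and on the right-hand side directly on the triazole carbon C6, which carries the new bond to N3.

Neither the kind of energy nor the level changes: each number is an electronic reaction energy at B3LYP-D3(BJ)/def2-SVP; one definition serves both members: right-hand side less left-hand side, taken between the separate, relaxed molecules of the two sides; the same structures, those optimised in the gas phase, are used in both media; two reaction energies within 1.0 kcal/mol of each other are too close to call; otherwise the more negative one is named as the lower.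

In the gas phase, -73.6 kcal/mol is computed as the reaction energy of the acetoxymethyl member, -72.1 kcal/mol as that of the 2-pyridyl member, so that the acetoxymethyl member lies 1.5 kcal/mol lower.

The acetoxymethyl member has a reaction energy of -74.1 kcal/mol in a conductor-like polarizable continuum model of acetonitrile, the 2-pyridyl member one of -71.7 kcal/mol, so that the acetoxymethyl member lies 2.4 kcal/mol lower.

The difference, the 2-pyridyl member's reaction energy less the acetoxymethyl member's, is what a formal exchange would cost or give: the 2-pyridyl member's reaction forwards together with the acetoxymethyl member's backwards.

On going from the gas phase to the conductor-like model of acetonitrile the reaction energy of the acetoxymethyl member shifts by -0.5 kcal/mol, the one of the 2-pyridyl member by +0.4 kcal/mol; the difference was +1.5 kcal/mol and becomes +2.4 kcal/mol: a change of 0.9 kcal/mol.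

In this class, where 420 pairs of 327 reactions are counted, this change of medium shifts a reaction energy by 1.2 kcal/mol and the difference within a pair by 0.4 kcal/mol, median sizes; in eight pairs out of ten the difference changes by at most 1.0 kcal/mol; a lower member can be named in the gas phase in 264 pairs: in the conductor-like model of acetonitrile the same member is lower in 215, the other in 1, and the call is too close in 48; this pair was itself counted.

For one more pair from the class, carry the difference in the gas phase over unchanged; eight times out of ten the difference in the conductor-like model of acetonitrile lies within 1.0 kcal/mol of that; in 215 of the 264 ranked pairs the lower member stays the same; single reaction energies are shifted at least twice as much, 1.2 kcal/mol against 0.4 kcal/mol in the median; the 1.0 kcal/mol reflects how the differences scatter, not how accurate the continuum model is.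

The rule, applied to this pair, misses by 0.9 kcal/mol, within the 1.0 kcal/mol allowed; in the gas phase as in the conductor-like model of acetonitrile, the lower reaction energy belongs to the acetoxymethyl member.

How often such an estimate holds was counted on some computed cases of the class; for further cases it may hold less often.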